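The bonds to look at in `CC(C)(C)[N+:3]([B-:8](Cl)(Cl)[CH2:1][CH:7]=[CH2:2])=[CH2:5]>>CC(C)(C)[N:3]([B:8](Cl)Cl)[CH2:5][CH2:2][CH:7]=[CH2:1]` are C2-C5 and C1-B8: C2-C5 forms and C1-B8 breaks. The step drawn here, read from left to right, is a transfer of the allyl group from boron to the imine carbon within the adduct of an allylborane with an imine, over a ring of six, giving an aminoborane. On the left side, B8 carries two chlorines and the allyl chain through C1, N3 carries a tert-butyl group, and C5 is the methylene end of the double bond to N3. Boron bears the formal minus charge and nitrogen the formal plus. On the right side, C2 is the carbon bonded to C5, C7-C1 rises to a double bond, C2-C7 drops to a single bond, and N3-C5 drops to a single bond as well. The atoms C1, C7, C2, C5, N3 and B8 make up the ring of six, and at the saddle point they lie in a chair.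

Three things are open. How high is the climb to that saddle point? How far does the number move with the kind of energy quoted? From where is it counted?

To set common ground for the figures, the level is ωB97M-V/def2-TZVP//B3LYP-D3(BJ)/def2-SVP in the gas phase, the energies are given in electronic energy and a barrier is counted from the reactant at its lowest located minimum, unless something else is named. The saddle point sits at a barrier of 10.5 kcal/mol in electronic energy above the reactant at its lowest located minimum at ωB97M-V/def2-TZVP//B3LYP-D3(BJ)/def2-SVP in the gas phase. With zero-point energy in the count, the climb comes to a barrier of 11.0 kcal/mol in electronic energy with zero-point energy above the reactant at its lowest located minimum at ωB97M-V/def2-TZVP//B3LYP-D3(BJ)/def2-SVP in the gas phase. The enthalpy of activation is the difference in heat content between the saddle point and the reactant, with the thermal energy of the molecule counted in. For this saddle point, the enthalpy count comes to a barrier of 10.2 kcal/mol in enthalpy above the reactant at its lowest located minimum at ωB97M-V/def2-TZVP//B3LYP-D3(BJ)/def2-SVP in the gas phase. Free energy comes next, and here the step stands at a barrier of 12.3 kcal/mol in free energy (harmonic, 1 atm) above the reactant at its lowest located minimum at ωB97M-V/def2-TZVP//B3LYP-D3(BJ)/def2-SVP in the gas phase. The barrier, counted from the reactant at its lowest located minimum, rises by 1.8 kcal/mol when free energy (harmonic, 1 atm) takes the place of electronic energy at B3LYP-D3(BJ)/def2-SVP in the gas phase. Low modes can be handled another way, and that treatment brings a barrier of 11.9 kcal/mol in free energy (low modes after Grimme, 1 atm) above the reactant at its lowest located minimum at ωB97M-V/def2-TZVP//B3LYP-D3(BJ)/def2-SVP in the gas phase. The last switch is the standard state, and the harmonic treatment then gives a barrier of 12.3 kcal/mol in free energy (harmonic, 1 M) above the reactant at its lowest located minimum at ωB97M-V/def2-TZVP//B3LYP-D3(BJ)/def2-SVP in the gas phase. The low-mode treatment, on that same standard state, gives a barrier of 11.9 kcal/mol in free energy (low modes after Grimme, 1 M) above the reactant at its lowest located minimum at ωB97M-V/def2-TZVP//B3LYP-D3(BJ)/def2-SVP in the gas phase.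

Where does the count begin? The drawn reactant is a single molecule, with B8 bonded to N3. The minimum at the reactant end of the path is a starting point of its own, and from there the calculation has a barrier of 10.5 kcal/mol in electronic energy above the minimum at the reactant end of the path at ωB97M-V/def2-TZVP//B3LYP-D3(BJ)/def2-SVP in the gas phase.

The step ends in a -17.4 kcal/mol reaction energy in electronic energy between the minima at the two ends of the path at ωB97M-V/def2-TZVP//B3LYP-D3(BJ)/def2-SVP in the gas phase. The same path shows a -17.8 kcal/mol reaction energy in electronic energy between the minima at the two ends of the path at B3LYP-D3(BJ)/def2-SVP in the gas phase.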